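In `Br[C:5](=[CH2:7])[CH:9]=[O:1].C1C[CH:8]=[CH:2]O1>>Br[C:5]1=[CH:9][O:1][C@H:8]2CCO[C@H:2]2[CH2:7]1`, a bromine atom sits on C5, next to the aldehyde carbon C9, and on the other partner a ring oxygen sits on C2. As drawn, from left to right, this step is a hetero-Diels-Alder reaction of a heterodiene with an alkene. The first reactant, `Br[C:5](=[CH2:7])[CH:9]=[O:1]`, is a three-carbon aldehyde: C9 bears one hydrogen and a double bond to O1, and C5 bears the bromine and a double bond to the methylene end C7. The chain C7, C5, C9, O1 thus holds two double bonds joined by the single bond C5-C9. The second reactant, `C1C[CH:8]=[CH:2]O1`, is a five-membered ring of four carbons and one oxygen. Its double bond joins C2 and C8, each with one hydrogen, and C8 is bonded to a ring methylene group. The ends of the chain meet the ends of that double bond. Two bonds form, C7-C2 and O1-C8. Within the chain, C5-C9 rises to a double bond, while C7-C5 and C9-O1 each drop to a single bond; C2-C8 also drops to a single bond. At the saddle point the reacting atoms form a ring of six atoms, and the shape of the transition state is exo. The product, `Br[C:5]1=[CH:9][O:1][C@H:8]2CCO[C@H:2]2[CH2:7]1`, has a new six-membered ring containing O1, and this ring shares C2-C8 with the original five-membered ring. C2 now bears C7 beside the ring oxygen, and C8 bears O1. On geometries from B3LYP-D3(BJ)/def2-SVP throughout: electronic energies in the gas phase, with barriers from the separated molecules. The barrier of this step: 23.5 kcal/mol at B3LYP/def2-SVP; 16.5 kcal/mol at B3LYP-D3(BJ)/def2-SVP; the move, -7.0 kcal/mol. That move has a median of -7.4 kcal/mol in its class (153 steps computed alike) and runs from -8.5 kcal/mol to -6.5 kcal/mol in eight of ten: this step lies inside that span. In eight of ten or more of these steps the class's median, added to the barrier at B3LYP/def2-SVP, gave the barrier at B3LYP-D3(BJ)/def2-SVP to within 1.1 kcal/mol: on a next step of the class computed alike allow for that much. This step's own sum, 16.1 kcal/mol, misses its barrier at B3LYP-D3(BJ)/def2-SVP by 0.4 kcal/mol: within the allowance.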